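Which of the two new bonds carries this step through its saddle point? I start from the drawing: `C[C:3]#[N+:8][O-:5].C[N:7]=[C:1]=O>>C[c:3]1[n:8][o:5][n:7](C)[c:1]1=O`. The step drawn here, read from left to right, is a 1,3-dipolar cycloaddition of a nitrile oxide to an isocyanate. This way round at the carbon-nitrogen double bond is computed here as a rival to the others; whether partners of these two kinds take it in an experiment is not said here. I sort the atoms next: partner A is `C[C:3]#[N+:8][O-:5]`, which bears C3, O5 and N8, and partner B is `C[N:7]=[C:1]=O`, which bears C1 and N7. In partner A, C3 carries a methyl group and a triple bond to N8. N8 bears the positive charge and is bonded to O5, which bears the negative one. In partner B, N7 carries a methyl group and a double bond to C1, and C1 has a double bond to an oxygen atom. The product ring has five atoms, in the order C3, N8, O5, N7, C1. Two bonds must form: C3-C1 and O5-N7. C1-N7 drops to a single bond, and C3-N8 drops to a double bond. So carbon meets carbon at one end, and oxygen meets nitrogen at the other. What is open? Do the two bonds grow in one stage or in two? How far has each come at the saddle point? Which partner gives electrons? How high is the climb, and where does it end?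

I go to the saddle point. The calculation locates it with a single imaginary frequency of 520i cm-1. The reacting atoms form a ring of five atoms there. I measure the forming bonds and find lengths of 1.81 Å for C3-C1 and 2.24 Å for O5-N7 at the transition state. For scale, the product end of the path has C3-C1 at 1.48 Å at the product end of the path and O5-N7 at 1.39 Å.

Next I want a measure of progress. Bond orders are Wiberg bond orders in the IAO basis and charges are IAO charges, at B3LYP-D3(BJ)/def2-SVP. C3-C1 has made 53% of its change in bond order at the transition state, and O5-N7 has made 23% of its change in bond order. Now the sequence along the whole path. Along the path O5-N7 lags behind C3-C1. Along the path the bonds change in one stage. How far along is the saddle point as a whole? The two forming bonds have made 38% of their change in bond order on average at the transition state, and the transition state is early. What about the bonds already present in partner A and partner B? The saddle point has N8-O5 with a bond order of 1.50 at the transition state, C3-N8 with a bond order of 1.92 and C1-N7 with a bond order of 1.68.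

Now the electrons. Which way do they flow? Partner A has given up 0.18 e of charge at the transition state, and partner B has taken up 0.18 e of charge at the transition state. I compare the two orbital gaps as well. The gap from the HOMO of partner B to the LUMO of partner A at B3LYP-D3(BJ)/def2-SVP, 8.4 eV, is larger than the gap from the HOMO of partner A to the LUMO of partner B at B3LYP-D3(BJ)/def2-SVP, 7.5 eV.

Time for the energy. Energies are given in free energy (low modes after Grimme, 1 atm) at ωB97M-V/def2-TZVP//B3LYP-D3(BJ)/def2-SVP in the gas phase, unless something else is named, and a barrier is counted from the complex of the two partners. The calculation gives a barrier of 45.4 kcal/mol in free energy (low modes after Grimme, 1 atm) above the complex of the two partners at ωB97M-V/def2-TZVP//B3LYP-D3(BJ)/def2-SVP in the gas phase. What does it cost to bend each partner into shape, and what do they win back? In the calculation, the 26.6 kcal/mol of electronic energy to distort partner A, the 27.5 kcal/mol of electronic energy to distort partner B and the electronic interaction energy of -22.7 kcal/mol between them add up to the barrier of 31.4 kcal/mol in electronic energy above the separated molecules at B3LYP-D3(BJ)/def2-SVP in the gas phase. Where does the step end? The path closes with a reaction energy in free energy (low modes after Grimme, 1 atm) between the minima at the two ends of the path at ωB97M-V/def2-TZVP//B3LYP-D3(BJ)/def2-SVP in the gas phase that comes to -3.5 kcal/mol.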